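`C[C:7]1=[CH:3][C:5](=O)[C@H:8]1OC(F)(F)F`

Let us read the ring on the board. It has four atoms as drawn. C8 is a saturated ring carbon that carries the trifluoromethoxy group, and C7 beside it carries the methyl group. C5 is the carbonyl carbon, and C3 bears one hydrogen and is doubly bonded to C7. The full step we have drawn is `C[C:7]1=[CH:3][C:5](=O)[C@H:8]1OC(F)(F)F>>C/[C:7]([CH:3]=[C:5]=O)=[CH:8]\OC(F)(F)F`.

The step drawn here, read from left to right, is an electrocyclic ring opening of a cyclobutenone to a vinylketene.

On the board C5-C8 breaks, C5-C3 rises to a double bond, C7-C8 rises to a double bond and C3-C7 drops to a single bond.

How hard should that be? The forecaster reasoned that the oxygen on C8 would act as a donor, though a weak one since the trifluoromethyl group would drain it. It thought that such a donor rotating outward would lower the barrier somewhat against the unsubstituted parent cyclobutenone. The methyl group on C7 should count as a mild donor. The forecaster expected a barrier a bit below the parent's, with the trifluoromethyl group muting the donation.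

For the overall energy, the forecaster reasoned that opening the four-membered ring would release energy. It thought that turning a conjugated ring enone into a less stable cumulated ketene would largely offset that gain. It expected the product to be modestly more stable than the reactant, so the step should be mildly downhill.

Now we want a height for the saddle point.

Barriers are counted from the reactant at its lowest located minimum; unless something else is named they are given in electronic energy, in the gas phase, at ωB97M-V/def2-TZVP//B3LYP-D3(BJ)/def2-SVP.

The calculation gives a barrier of 25.7 kcal/mol in electronic energy above the reactant at its lowest located minimum at ωB97M-V/def2-TZVP//B3LYP-D3(BJ)/def2-SVP in the gas phase.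

The blind forecast of 27.0 kcal/mol for the barrier in electronic energy above the reactant at its lowest located minimum at ωB97M-V/def2-TZVP//B3LYP-D3(BJ)/def2-SVP in the gas phase lies 1.3 kcal/mol over the calculated value and counts as a hit.

Where else could we start the count? The minimum at the reactant end of the path is a starting point of its own. Our second entry on the board is a barrier of 25.7 kcal/mol in electronic energy above the minimum at the reactant end of the path at ωB97M-V/def2-TZVP//B3LYP-D3(BJ)/def2-SVP in the gas phase.

Next we ask what the choice of method does to this one saddle point.

With the saddle point and the minima on both sides kept as optimised at B3LYP-D3(BJ)/def2-SVP, the barrier in electronic energy above the reactant at its lowest located minimum in the gas phase comes to 22.7 kcal/mol at B3LYP-D3(BJ)/def2-SVP, 23.4 kcal/mol at B3LYP-D3(BJ)/6-31G(d), 25.2 kcal/mol at PBE0-D3(BJ)/def2-SVP, 26.6 kcal/mol at ωB97X-D/6-311+G(d,p) and 25.7 kcal/mol at ωB97M-V/def2-TZVP.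

Keeping the functional, going from B3LYP-D3(BJ)/def2-SVP to B3LYP-D3(BJ)/6-31G(d)//B3LYP-D3(BJ)/def2-SVP, in electronic energy in the gas phase, moves the barrier, counted from the reactant at its lowest located minimum, by 0.7 kcal/mol, which counts as about the same. Swapping the functional, going from B3LYP-D3(BJ)/def2-SVP to PBE0-D3(BJ)/def2-SVP//B3LYP-D3(BJ)/def2-SVP, in electronic energy in the gas phase, raises the barrier, counted from the reactant at its lowest located minimum, by 2.5 kcal/mol. Swapping functional and basis set, going from B3LYP-D3(BJ)/def2-SVP to ωB97X-D/6-311+G(d,p)//B3LYP-D3(BJ)/def2-SVP, in electronic energy in the gas phase, raises the barrier, counted from the reactant at its lowest located minimum, by 3.8 kcal/mol.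

Last come the continuum media. We begin with going from the gas phase to the SMD (solvation model based on density) continuum model of toluene at B3LYP-D3(BJ)/def2-SVP, in electronic energy, raises the barrier, counted from the reactant at its lowest located minimum, by 1.5 kcal/mol. For a second medium we have two models on the board. With one of them, going from the gas phase to a conductor-like polarizable continuum model of acetonitrile at B3LYP-D3(BJ)/def2-SVP, in electronic energy, raises the barrier, counted from the reactant at its lowest located minimum, by 1.9 kcal/mol. With the other, going from the gas phase to the SMD (solvation model based on density) continuum model of acetonitrile at B3LYP-D3(BJ)/def2-SVP, in electronic energy, raises the barrier, counted from the reactant at its lowest located minimum, by 2.4 kcal/mol.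

Now for where the step leads. The path ends at a 1.2 kcal/mol reaction energy in electronic energy between the minima at the two ends of the path at ωB97M-V/def2-TZVP//B3LYP-D3(BJ)/def2-SVP in the gas phase. We also note a -1.0 kcal/mol reaction energy in electronic energy between the minima at the two ends of the path at B3LYP-D3(BJ)/def2-SVP in the gas phase. We add a -0.1 kcal/mol reaction energy in electronic energy between the separate, relaxed molecules of the two sides at ωB97M-V/def2-TZVP//B3LYP-D3(BJ)/def2-SVP in the gas phase.

The blind forecast of -5.0 kcal/mol for the reaction energy in electronic energy between the separate, relaxed molecules of the two sides at ωB97M-V/def2-TZVP//B3LYP-D3(BJ)/def2-SVP in the gas phase lies 4.9 kcal/mol under the calculated value.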